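`CC(C)(C)/[CH:5]=[CH:7]\[CH2:8][N:4]=[N+:3]=[N-:1]>>CC(C)(C)[C@H:5]([CH:7]=[CH2:8])[N:1]=[N+:3]=[N-:4]`

`COc1cccc(/[CH:5]=[CH:7]\[CH2:8][N:4]=[N+:3]=[N-:1])c1>>COc1cccc([C@H:5]([CH:7]=[CH2:8])[N:1]=[N+:3]=[N-:4])c1`

Each of the two reactions drawn here, read from left to right, is a [3,3]-sigmatropic shift of an allylic azide (Winstein rearrangement).

Single change between the two structures: the group on C5, tert-butyl in the tert-butyl member, 3-methoxyphenyl in the 3-methoxyphenyl member. Everything else in the drawings is identical, so one description covers both. Each reactant is an allylic azide. C8 is a methylene carbon bonded to N4 of the azide, whose three nitrogens read N4, N3, N1, with N1 at the free end; C8 is also bonded to C7, and C7 and C5 share the double bond. Bond changes, the same for both: N1-C5 forms, N4-C8 breaks, C7-C5 drops to a single bond and C8-C7 rises to a double bond. Note for later: the varied group sits directly on C5, an atom that gains a bond. In the tert-butyl member C5 is bonded to a carbon carrying three methyl groups; in the 3-methoxyphenyl member it is bonded to a ring carbon, with the methoxy group meta to that position. Products: allylic azides again, now bound through N1, with N4 as the free end. C5 carries the azide, one hydrogen, the varied group and a vinyl group made of C7 and C8, with C8 as the methylene end.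

For either member a barrier is the height above the reactant at its lowest located minimum; one set of geometries, from B3LYP-D3(BJ)/def2-SVP, serves both kinds of energy, and the harmonic frequencies come from there too; two barriers that lie 1.0 kcal/mol or less apart count as too close to call; the level and the medium stay the same throughout: B3LYP-D3(BJ)/def2-SVP, in the gas phase; a free energy here means 298.15 K and an ideal gas at 1 atm for every molecule.

In electronic energy, the tert-butyl member has a barrier of 24.3 kcal/mol and the 3-methoxyphenyl member one of 26.9 kcal/mol: the two lie 2.6 kcal/mol apart, and the tert-butyl member has the lower barrier.

The barriers in free energy are 24.2 kcal/mol for the tert-butyl member and 26.4 kcal/mol for the 3-methoxyphenyl member, a gap of 2.2 kcal/mol with the tert-butyl member as the lower.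

The change from electronic energy to free energy moves the tert-butyl member's barrier by -0.1 kcal/mol and the 3-methoxyphenyl member's by -0.5 kcal/mol; the gap between the two, counted as the 3-methoxyphenyl member's barrier less the tert-butyl member's, changes from +2.6 kcal/mol to +2.2 kcal/mol, by 0.4 kcal/mol.

Among 107 counted pairs that 83 reactions of the class form, the same change of the kind of energy moves a barrier by 0.1 kcal/mol in the median and a pair's gap by 0.3 kcal/mol, sizes without sign; eight of ten gaps move by 0.6 kcal/mol or less; among the 93 pairs with a called gap in electronic energy the order is the same in free energy for 88, the other way round for none and too close to call for 5; this pair is one of those counted.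

Where a further pair of the class comes in, the gap in electronic energy stands for the gap in free energy, give or take 0.6 kcal/mol in eight cases of ten; the barriers themselves move no further in this class: 0.1 kcal/mol in the median against 0.3 kcal/mol; what is counted is what the change of the kind of energy does to a pair's gap, not the error of the harmonic treatment.

For this pair the gap's move is 0.4 kcal/mol: within the 0.6 kcal/mol that covers eight cases of ten; and the order stands: the lower barrier is the tert-butyl member's in electronic energy and in free energy.

How often such an estimate holds was counted on some computed cases of the class; for further cases it may hold less often.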